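What does the step `CN(C)[C@H]1[C@H](C=O)[C@@H:8]2[N:2]=[N:5][C@@:1]1(C)[N:6]=[N:9]2>>CN(C)[C@H]1[C@H](C=O)[CH:8]=[N:2][N:5]=[C:1]1C.[N:9]#[N:6]` cost, and what does its transition state look like?

Seeing these structures, the forecaster thought of the great stability of dinitrogen and of the conjugation gained by the ring left behind; it reasoned that both would drive the step strongly.

As drawn, from left to right, this step is a retro-Diels-Alder loss of dinitrogen from the bicyclic adduct of an azine and an alkene.

Before going on, let us read the drawing atom by atom. C1 carries the methyl group and is bonded to N5 and N6. C8 carries one hydrogen and is bonded to N2 and N9. The carbon beside C1 bears the dimethylamino group, and the carbon beside C8 bears the aldehyde group, so these four carbons make a chain. N2 and N5 form one two-nitrogen bridge across that chain, and N6 and N9 form the other. Two bonds break, C1-N6 and N9-C8, and this frees `N#N`. N6-N9 rises to a triple bond, C1-N5 and C8-N2 rise to double bonds and N2-N5 drops to a single bond, which leaves the six-membered ring of `CC1=NN=C[C@@H](C=O)[C@@H]1N(C)C`.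

Now return to the forecaster's reasoning. The forecaster concluded from the strong drive that the transition state should be early. It reasoned that the fully substituted C1 would give the weaker bond, so C1-N6 should be somewhat more advanced and a little longer. With only a hydrogen on C8, N9-C8 should lag slightly. The forecaster inferred a figure for the barrier from the same drive.

Let us take the lengths one bond at a time, starting from the reactant. The optimised reactant has C1-N6 measuring 1.48 Å at the reactant end of the path, and the saddle point has C1-N6 measuring 1.84 Å at the transition state. The forecast of 2.08 Å for C1-N6 was 0.24 Å too long.

The second breaking bond starts with N9-C8 measuring 1.47 Å at the reactant end of the path and arrives at N9-C8 measuring 1.81 Å at the transition state. The forecast of 1.98 Å for N9-C8 was 0.17 Å too long.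

Now put the two side by side. C1-N6 at the transition state, 1.84 Å, and N9-C8, 1.81 Å, are about the same. The motion across the saddle point belongs to a single imaginary frequency of 534i cm-1, and of the stretching of the two breaking bonds in the imaginary mode, C1-N6 makes up 50%.

How far have the bonds travelled by then? Charges are IAO charges and bond orders are Wiberg bond orders in the IAO basis, at B3LYP-D3(BJ)/def2-SVP. The breaking pair stands at C1-N6 with a bond order of 0.54 at the transition state and N9-C8 with a bond order of 0.57. Inside the ring the calculation has C1-N5 with a bond order of 1.25, C8-N2 with a bond order of 1.27 and N2-N5 with a bond order of 1.55. The departing pair of nitrogens has N6-N9 with a bond order of 2.34.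

Those values can be turned into progress along the path. C1-N6 has made 45% of its change in bond order, and N9-C8 has made 42% of its change in bond order. The two breaking bonds have made 44% of their change in bond order on average. The blind forecast that the transition state would be early does not hold: the transition state is central.

What about the course of the path as a whole? Along the path the bonds change in one stage, and along the path C1-N6 and N9-C8 change together.

That leaves the energy, which was the first half of your question. The level is ωB97M-V/def2-TZVP//B3LYP-D3(BJ)/def2-SVP in the gas phase and the energies are given in electronic energy, unless something else is named; a barrier is counted from the reactant at its lowest located minimum. Between the two ends, the calculation has a -35.7 kcal/mol reaction energy in electronic energy between the separate, relaxed molecules of the two sides at ωB97M-V/def2-TZVP//B3LYP-D3(BJ)/def2-SVP in the gas phase.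

What does a continuum medium do to the climb? Going from the gas phase to the SMD (solvation model based on density) continuum model of acetonitrile at B3LYP-D3(BJ)/def2-SVP, in electronic energy, moves the barrier, counted from the reactant at its lowest located minimum, by 0.2 kcal/mol, which counts as about the same. For the other medium, going from the gas phase to the SMD (solvation model based on density) continuum model of toluene at B3LYP-D3(BJ)/def2-SVP, in electronic energy, moves the barrier, counted from the reactant at its lowest located minimum, by 0.2 kcal/mol, which counts as about the same.

Finally, here is the climb itself in the gas phase. With the saddle point and the minima on both sides kept as optimised at B3LYP-D3(BJ)/def2-SVP, the barrier in electronic energy above the reactant at its lowest located minimum in the gas phase comes to 10.9 kcal/mol at B3LYP-D3(BJ)/def2-SVP, 13.2 kcal/mol at M06-2X/6-31G(d), 13.4 kcal/mol at PBE0-D3(BJ)/def2-TZVP, 14.0 kcal/mol at ωB97X-D/6-311+G(d,p) and 13.6 kcal/mol at ωB97M-V/def2-TZVP. The blind forecast of 13.0 kcal/mol for the barrier in electronic energy above the reactant at its lowest located minimum at ωB97M-V/def2-TZVP//B3LYP-D3(BJ)/def2-SVP in the gas phase was 0.6 kcal/mol too low, which counts as a hit.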